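The forecaster's first thought on seeing the two structures was that a methyl-capped chain of three nitrogens should be a nucleophile with a high-lying filled orbital. The step as drawn is `C/[N:6]=[N+:9](\C)[N-:5]C.c1coc([C:1]#[CH:3])n1>>C[N:6]1[N:9](C)[N:5](C)[C:1](c2ncco2)=[CH:3]1`. As drawn, from left to right, this step is a 1,3-dipolar cycloaddition of an azimine to an alkyne. Partner A is `C/[N:6]=[N+:9](\C)[N-:5]C`, which bears N5, N6 and N9, and partner B is `[CH:3]#[C:1]c1ncco1`, which bears C1 and C3.

Start with what the drawings show. N5, N6 and N9 each carry a methyl group, N9 sits in the middle of the chain with the formal positive charge, and N5 bears the formal negative charge. C1 carries the oxazole ring, and C3 carries the hydrogen of the alkyne. Two bonds form, N6-C3 and N5-C1, and they close a five-membered ring of N6, N9, N5, C1 and C3. The triple bond C3-C1 becomes the double bond of that ring, and the double bond N6-N9 becomes a single bond.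

From these structures the forecaster reasoned that the filled orbital of the dipole would feed the empty orbital of the alkyne. It reasoned that this empty orbital would be concentrated on the terminal carbon C3. The forecaster expected N6-C3 to be the more advanced new bond, while N5-C1 at the substituted carbon would trail it. The forecaster judged the step strongly exothermic, so the transition state should come early and both new bonds should still be long. The forecaster reasoned that a nucleophilic dipole meeting a conjugated alkyne with no strong activation would face a barrier above those of strongly electron-poor partners.

How far apart do the atoms stand at the top of the climb? The calculation locates a saddle point with a single imaginary frequency of 425i cm-1. The optimised structure there has an N6-C3 distance of 1.90 Å at the transition state. The forecast of 2.15 Å for N6-C3 was 0.25 Å too long. The other new bond stands at an N5-C1 distance of 2.52 Å. The forecast of 2.35 Å for N5-C1 was 0.17 Å too short. The finished ring has an N6-C3 distance of 1.40 Å at the product end of the path and an N5-C1 distance of 1.43 Å.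

How far have the bonds come by that point? By bond order is meant the Wiberg bond order in the IAO basis, by charge the IAO charge, at B3LYP-D3(BJ)/def2-SVP. The new bonds stand at N6-C3 with a bond order of 0.47 at the transition state and N5-C1 with a bond order of 0.20. The bonds of the old chain and the alkyne stand at N6-N9 with a bond order of 1.23, N9-N5 with a bond order of 1.40 and C3-C1 with a bond order of 2.38. In terms of progress, N6-C3 has made 41% of its change in bond order, and N5-C1 has made 19% of its change in bond order. The two forming bonds have made 30% of their change in bond order on average. The step has a synchronicity of 0.63 at the transition state. On the place of the saddle point along the path, the blind forecast that the transition state would be early holds: this is an early transition state. Along the path the bonds change in one stage.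

Between the two molecules, partner A has given up 0.19 e of charge at the transition state, and partner B has taken up 0.19 e of charge at the transition state. Turning to the frontier orbitals, the gap from the HOMO of partner B to the LUMO of partner A at B3LYP-D3(BJ)/def2-SVP, 6.3 eV, is larger than the gap from the HOMO of partner A to the LUMO of partner B at B3LYP-D3(BJ)/def2-SVP, 4.3 eV.

Last comes the energy. Energies are given in electronic energy at ωB97M-V/def2-TZVP//B3LYP-D3(BJ)/def2-SVP in the gas phase, unless something else is named, and a barrier is counted from the separated molecules. The drawn step has a reaction energy in electronic energy between the separate, relaxed molecules of the two sides at ωB97M-V/def2-TZVP//B3LYP-D3(BJ)/def2-SVP in the gas phase that comes to -58.3 kcal/mol. For a first look at the medium, going from the gas phase to the SMD (solvation model based on density) continuum model of toluene at B3LYP-D3(BJ)/def2-SVP, in electronic energy, moves the barrier, counted from the separated molecules, by 0.2 kcal/mol, which counts as about the same. With a second medium, going from the gas phase to the SMD (solvation model based on density) continuum model of acetonitrile at B3LYP-D3(BJ)/def2-SVP, in electronic energy, moves the barrier, counted from the separated molecules, by 1.0 kcal/mol, which counts as about the same. For the barrier itself, with the saddle point and the minima on both sides kept as optimised at B3LYP-D3(BJ)/def2-SVP, the barrier in electronic energy above the separated molecules in the gas phase comes to 10.3 kcal/mol at B3LYP-D3(BJ)/def2-SVP, 10.2 kcal/mol at B3LYP-D3(BJ)/6-31G(d), 12.8 kcal/mol at PBE0-D3(BJ)/def2-TZVP, 17.7 kcal/mol at ωB97X-D/def2-TZVP and 16.3 kcal/mol at ωB97M-V/def2-TZVP. The blind forecast of 14.0 kcal/mol for the barrier in electronic energy above the separated molecules at ωB97M-V/def2-TZVP//B3LYP-D3(BJ)/def2-SVP in the gas phase was 2.3 kcal/mol too low.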